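`C[C:2]([CH:5]=[CH2:7])=[CH2:1].C/[CH:9]=[CH:4]/[N+](=O)[O-]>>C[C:2]1=[CH:5][CH2:7][C@H:9](C)[C@@H:4]([N+](=O)[O-])[CH2:1]1`

`FC(F)(F)[C:2]([CH:5]=[CH2:7])=[CH2:1].C/[CH:9]=[CH:4]/[N+](=O)[O-]>>C[C@@H:9]1[CH2:7][CH:5]=[C:2](C(F)(F)F)[CH2:1][C@H:4]1[N+](=O)[O-]`

One class holds both reactions shown: taken from left to right as drawn, either one is a Diels-Alder reaction.

Both reactions share one partner on the left-hand side: the nitro compound with the double bond C9-C4, a methyl group on C9 and the nitro group on C4. The other partner in each case holds a chain of four carbons, C1, C2, C5 and C7, with the double bonds C2-C1 and C7-C5. In the methyl member this chain bears a methyl group on C2; in the trifluoromethyl member it bears a trifluoromethyl group on C2. That group is the one change between the members. The right-hand side of each reaction is a single molecule, a six-membered ring of C1, C2, C5, C7, C9 and C4. Two bonds form, C7-C9 and C1-C4, and the left-hand side lacks both. C5-C2 rises to a double bond, while C2-C1, C7-C5 and C9-C4 each drop to a single bond. On the left-hand side the changed group stands on C2, an atom of the double bond C2-C1 and next to C1, which takes a new bond. On the right-hand side it stands on C2, an atom of the double bond C5-C2 and next to C1 in the ring.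

The reaction energies compared come from the single level B3LYP-D3(BJ)/def2-SVP, for the gas phase; the four numbers rest on the structures optimised at B3LYP-D3(BJ)/def2-SVP, on which the harmonic frequencies are computed at the same level; right-hand side less left-hand side, taken between the separate, relaxed molecules of the two sides: that is either member's reaction energy; lower means more negative or less positive, and a lower member is named only where the two differ by more than 1.0 kcal/mol; free energy is meant at 298.15 K, with each molecule as an ideal gas at 1 atm; where two molecules become one, the free motion of two is traded for vibration in one, and the entropy so lost puts the reaction energy in free energy above the electronic one.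

In electronic energy the methyl member shows a reaction energy of -48.7 kcal/mol, the trifluoromethyl member one of -50.6 kcal/mol; the difference comes to 1.9 kcal/mol, and the lower value belongs to the trifluoromethyl member.

The reaction energies in free energy are -29.6 kcal/mol (the methyl member) and -31.4 kcal/mol (the trifluoromethyl member), so that the trifluoromethyl member lies 1.8 kcal/mol lower.

The trifluoromethyl member's reaction energy less the methyl member's equals the energy of an exchange on paper, in which the trifluoromethyl member's reaction runs forwards and the methyl member's backwards.

Between electronic energy and free energy the shifts in reaction energy are +19.1 kcal/mol for the methyl member, +19.2 kcal/mol for the trifluoromethyl member; with its sign, the difference is -1.9 kcal/mol before and -1.8 kcal/mol after the change, 0.1 kcal/mol apart.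

For this class the count runs over 3,577 pairs, which draw on 3,821 reactions: the median shift of a reaction energy is 18.9 kcal/mol in size, the median change of a difference 0.4 kcal/mol; eight in ten differences change by 0.8 kcal/mol or less; ranking is possible in electronic energy for 2,301 pairs: in free energy the ranking comes out the same in 2,071, opposite in none, too close to call in 230; that count includes this pair.

For one more pair from the class, take the difference in free energy to be its value in electronic energy: within 0.8 kcal/mol of that value eight times out of ten; the lower member stays the lower in 2,071 of 2,301 pairs that can be ranked; one reaction energy alone shifts by 18.9 kcal/mol in the median, at least double the 0.4 kcal/mol of a difference; the counts compare one setting with the other and give no verdict on the harmonic treatment.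

Carried over unchanged, this pair's difference would be off by 0.1 kcal/mol, within the 0.8 kcal/mol allowed; the trifluoromethyl member stays the lower member, in electronic energy and in free energy.

How often such an estimate holds was counted on some computed cases of the class; for further cases it may hold less often.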